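Start with the groups in `C[N+:7](=[CH2:5])[C-:6](C(F)(F)F)[C:9](C)=[O:8]>>C[N:7]1[CH2:5][O:8][C:9](C)=[C:6]1C(F)(F)F`. C6 carries the formal negative charge, and on it sit the trifluoromethyl group and an acetyl group, whose carbonyl carbon is C9 and whose oxygen is O8. N7 carries the formal positive charge; it bears a methyl group, is bonded to C6 and is double-bonded to the methylene end C5. The step drawn here, read from left to right, is a ring closure of an acyl azomethine ylide to a 4-oxazoline. The left side is one open-chain molecule, neutral overall, with its two formal charges on neighbouring atoms. The right side, `C[C:9]1=[C:6](C(F)(F)F)[N:7](C)[CH2:5][O:8]1`, is one neutral molecule with no formal charges and a ring of five atoms. Round that ring the order is N7, C5, O8, C9, C6. The one new bond on the product side is C5-O8, which joins the methylene carbon to the oxygen. N7-C5 drops to a single bond, C9-O8 drops to a single bond, and C6-C9 rises to a double bond. No bond breaks. On the ring double bond, C9 bears a methyl group and C6 the trifluoromethyl group. Both levels are run on one set of geometries, from B3LYP-D3(BJ)/def2-SVP; all energies are electronic energies in the gas phase; reaction energies are differences between the reactant and the product, each at its lowest located minimum. From M06-2X/def2-TZVP to ωB97M-V/def2-TZVP this step's reaction energy goes from -16.4 kcal/mol to -17.7 kcal/mol; the shift is -1.3 kcal/mol. Within the class, over 55 counted steps, the median shift is -1.2 kcal/mol and eight of ten fall between -1.5 kcal/mol and -0.7 kcal/mol; among those counted, this step lies inside that span. As to a further step of the class, the estimate of the reaction energy at ωB97M-V/def2-TZVP is the value at M06-2X/def2-TZVP less 1.2 kcal/mol, with a margin of 0.5 kcal/mol, that span's farthest reach from its median; the margin is on the shift between the two levels alone, not on how accurate either level is. Applied to this step, the rule turns -16.4 kcal/mol into -17.6 kcal/mol (less 1.2 kcal/mol); the calculation at ωB97M-V/def2-TZVP has -17.7 kcal/mol, 0.1 kcal/mol away, inside the margin; if the 1.2 kcal/mol is left out, the gap comes to 1.3 kcal/mol.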